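Read the groups off the drawing, `Clc1cccc(/[CH:9]=[S+:2]/[O-:5])c1.C[C:3]#[C:8]CC#N>>C[C:3]1=[C:8](CC#N)[C@@H:9](c2cccc(Cl)c2)[S:2][O:5]1`. On the left stands the sulfine: C9 carries one hydrogen and a chlorophenyl group, with the chlorine meta to the ring carbon bonded to C9. C9 is doubly bonded to S2, and S2 bears the oxygen O5. As drawn, S2 has a formal plus charge and O5 a formal minus charge. Beside it stands the alkyne, with C3 and C8 joined by the triple bond. C3 carries a methyl group. C8 carries a methylene group that ends in a cyano group, and neither alkyne carbon bears a hydrogen.

The step drawn here, read from left to right, is a 1,3-dipolar cycloaddition of a sulfine (a thiocarbonyl oxide) to an alkyne.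

In the sulfine, the three atoms C9, S2 and O5 form a chain with S2 in the middle, and C9 and O5 are its two ends. Each end takes one carbon of the alkyne. Two bonds form. C9-C8 forms, linking the carbon with the chlorophenyl group to the carbon with the cyanomethyl group. O5-C3 forms, linking the oxygen to the carbon with the methyl group. C9-S2 drops to a single bond. C8-C3 drops from a triple bond to a double bond. The methyl group, the cyano group and the chlorine stay as drawn. At the saddle point, the reacting atoms C9, S2, O5, C3 and C8 form a ring of five atoms. The product `C[C:3]1=[C:8](CC#N)[C@@H:9](c2cccc(Cl)c2)[S:2][O:5]1` is neutral, with a new ring closed through C3, C8, C9, S2 and O5, and its double bond lies between the methyl-bearing and cyanomethyl-bearing carbons. C9 now bears its hydrogen, the chlorophenyl group, S2 and C8, and it is drawn with one defined configuration.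

Both barriers count from the separated molecules, at B3LYP-D3(BJ)/def2-SVP in the gas phase, with geometries and harmonic frequencies of that level; in this class two molecules meet at the saddle point.

Vibrations keep half a quantum each even at absolute zero: the zero-point energy; its change on the way to the saddle point goes into the barrier.

In electronic energy 8.0 kcal/mol, with zero-point energy 9.2 kcal/mol: this reaction's correction comes to +1.2 kcal/mol.

Four in five of 615 counted reactions of the class show a correction from +0.7 kcal/mol to +1.3 kcal/mol, median +1.0 kcal/mol.

What to try on a further reaction of the class: add 1.0 kcal/mol, allow a margin of 0.3 kcal/mol; at least four cases in five stayed inside that.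

This reaction's own sum, 9.0 kcal/mol, misses the computed 9.2 kcal/mol by 0.2 kcal/mol: inside the margin.

How often such an estimate holds was counted on some computed cases of the class; for further cases it may hold less often.

The def2-SVP basis is too small for the bonds of oxidised sulfur. This step's electronic barrier is better taken from ωB97M-V/def2-TZVP, which on the same geometries gives 17.7 kcal/mol.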